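`COC[N+:8]([B-:3](C)(C)[CH2:2][CH:4]=[CH2:7])=[CH2:9]`

Notes for later. Start with the ring: B3, C2, C4, C7, C9 and N8, six atoms in all. In the reactant they make an open chain, and the one gap in it lies between C7 and C9. The reaction as drawn, with labels on the reacting atoms: `COC[N+:8]([B-:3](C)(C)[CH2:2][CH:4]=[CH2:7])=[CH2:9]>>COC[N:8]([B:3](C)C)[CH2:9][CH2:7][CH:4]=[CH2:2]`. As drawn, from left to right, this step is a transfer of the allyl group from boron to the imine carbon within the adduct of an allylborane with an imine, over a ring of six, giving an aminoborane.

Now go through the drawing atom by atom. On the left, B3 carries two methyl groups, the allyl carbon C2 and N8, and it has the formal negative charge. N8 has the formal positive charge, a methoxymethyl group and a double bond to C9, a methylene end. The double bond of the allyl group runs between C4 and C7, and C7 is the methylene end of that group. On the right no formal charges remain. B3 is bonded to N8 and its two methyl groups, N8 is bonded to C9, C9 to C7, C7 to C4, and C4 carries a double bond to C2. The two methyl groups stay on B3 and the methoxymethyl group stays on N8 on both sides of the drawing. The allyl group leaves boron from C2 and arrives on C9 through C7, its other end.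

So the drawing asks for these changes: C7-C9 forms and C2-B3 breaks. C4-C2 rises to a double bond, C7-C4 drops to a single bond and N8-C9 drops to a single bond. B3-N8 is drawn single on both sides.

Conventions, once: what follows is electronic energy at B3LYP-D3(BJ)/def2-SVP in the gas phase wherever nothing else is named, with each barrier counted from the minimum at the reactant end of the path. Also, bond orders are Wiberg bond orders in the IAO basis and charges are IAO charges.

The bonds to watch are C7-C9 and C2-B3. 25% into the stretch of the path in which the bonds change, the electronic energy at B3LYP-D3(BJ)/def2-SVP in the gas phase stands at 2.8 kcal/mol above the minimum at the reactant end of the path; C7-C9 is 2.29 Å long (bond order 0.29), C2-B3 is 1.79 Å long (0.67).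

Where does the transition state lie? The transition state lies at 31% of the stretch of the path in which the bonds change. In the calculation the six ring atoms at that saddle point lie roughly as in the chair form of cyclohexane, as opposed to its boat form.

How high is that saddle point? The calculation finds a barrier of 3.0 kcal/mol in electronic energy above the minimum at the reactant end of the path at B3LYP-D3(BJ)/def2-SVP in the gas phase. Beside it stands a barrier of 5.7 kcal/mol in electronic energy above the minimum at the reactant end of the path at ωB97M-V/def2-TZVP//B3LYP-D3(BJ)/def2-SVP in the gas phase.

How far have the forming and breaking bonds moved there, taken as a pair? The two forming and breaking bonds have made 28% of their change in bond order at the transition state, on average: by that measure (under 40% early, over 60% late) it is early; where it lies on the way, in per cent of the stretch, is another measure. Along the path the bonds change in one stage.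

Back to C7, C9, C2 and B3 at the next point on the way. 74% into the stretch of the path in which the bonds change, the electronic energy at B3LYP-D3(BJ)/def2-SVP in the gas phase stands at 17.0 kcal/mol below the minimum at the reactant end of the path; C7-C9 is 1.60 Å long (bond order 0.92), C2-B3 is 2.28 Å long (0.17). At 74% of that stretch the path is not yet at its end: the energy there lies 12.6 kcal/mol above the minimum at the product end of the path. The whole step carries a -29.6 kcal/mol reaction energy in electronic energy between the minima at the two ends of the path at B3LYP-D3(BJ)/def2-SVP in the gas phase.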